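`C[C-:6](C)/[NH+:4]=[CH:5]\O.[CH4:7]`

Student: How does methane add across this ylide, and where along the way does the energy peak?

Start with the bookkeeping of bonds. C6-C7 forms, C5-H7 forms, and C7-H7 breaks. The two reactants are `C[C-:6](C)/[NH+:4]=[CH:5]\O` and methane, `[CH4:7]`; the product is `C[C:6](C)([NH:4][CH2:5]O)[CH3:7]`. In the drawing of the ylide, C6 carries two methyl groups and a formal negative charge, N4 carries a hydrogen and a formal positive charge, and C5 carries a hydrogen and a hydroxyl group and is drawn with a double bond to N4. Methane supplies both pieces that get attached: its hydrogen H7 ends up on C5, and what remains of it, the methyl carbon C7, ends up on C6. In the product C6 bears three methyl groups, and the formal charges are gone.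

That leaves several things open, and the drawings alone do not decide them. Where do the atoms stand at the reactant end of the path? Does the path run in one stage or in several? Where along it does the transition state lie, and how high is it? And at that point, which of the two new bonds has come further?

Two conventions come ahead of any value. On the energies, what follows is electronic energy at B3LYP-D3(BJ)/def2-SVP in the gas phase wherever nothing else is named, with each barrier counted from the complex of the two partners. On the bonds, by bond order is meant the Wiberg bond order in the IAO basis, by charge the IAO charge.

Now walk the path from the reactant end. The thing to look at there is methane's own bond to H7, and the two gaps that separate C7 from C6 and H7 from C5. In the calculation, 1% into the stretch of the path in which the bonds change, the electronic energy at B3LYP-D3(BJ)/def2-SVP in the gas phase stands at 9.7 kcal/mol above the complex of the two partners; C6-C7 is 2.81 Å long (bond order 0.03), C5-H7 is 1.93 Å long (0.07), C7-H7 is 1.10 Å long (0.90).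

Next, the overall shape of the profile: the path has a single stage. As for the location of the top, the transition state comes at 35% of the stretch of the path in which the bonds change, and judged by how far the bond changes have come, the transition state is central. Look at the hydrogen at that top, where it is held between its old carbon and its new one, and at the gap between the two carbons. There, 35% into the stretch of the path in which the bonds change, the electronic energy at B3LYP-D3(BJ)/def2-SVP in the gas phase stands at 31.0 kcal/mol above the complex of the two partners; C6-C7 is 2.59 Å long (bond order 0.31), C5-H7 is 1.34 Å long (0.51), C7-H7 is 1.47 Å long (0.45).

You asked about the peak, so here is its height as a barrier. The geometry's own level yields a 31.0 kcal/mol barrier in electronic energy above the complex of the two partners at B3LYP-D3(BJ)/def2-SVP in the gas phase. A single-point energy on the same geometries yields a 30.2 kcal/mol barrier in electronic energy above the complex of the two partners at ωB97M-V/def2-TZVP//B3LYP-D3(BJ)/def2-SVP in the gas phase.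

On the question of the two new bonds, at the transition state, C6-C7 is less advanced than C5-H7. The points at which each one passes its midpoint can also be placed on the path: C5-H7 is half changed at 34% of the stretch of the path in which the bonds change, and C6-C7 is half changed at 44% of that stretch. For the bond that methane gives up, C7-H7 is half changed at 34% of that stretch.

What remains is the product end. Look there at how close C7 has come to C6, at the length of the bond from C5 to H7, and at the distance between H7 and the carbon it left. At the end of the walk, 99% into the stretch of the path in which the bonds change, the electronic energy at B3LYP-D3(BJ)/def2-SVP in the gas phase stands at 11.6 kcal/mol below the complex of the two partners; C6-C7 is 2.01 Å long (bond order 0.86), C5-H7 is 1.09 Å long (0.91), C7-H7 is 2.23 Å long (0.01).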